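`FC(F)[C:5]#[N+:8][S-:4].CC(C)(C)[C:6]#[CH:9]>>CC(C)(C)[c:6]1[c:5](C(F)F)[n:8][s:4][cH:9]1`

`C[C:5]#[N+:8][S-:4].CC(C)(C)[C:6]#[CH:9]>>CC(C)(C)[c:6]1[c:5](C)[n:8][s:4][cH:9]1`

Read from left to right, both reactions drawn here are of one class: each is a 1,3-dipolar cycloaddition of a nitrile sulfide to an alkyne.

The single change between the two structures is the group on C5: the difluoromethyl member carries there a carbon with two fluorine atoms and one hydrogen, the methyl member a carbon with three hydrogens. This group stands directly on a reacting atom, C5, which gains a new bond in both reactions. Everything else is common to the two. In each nitrile sulfide, C5 is triply bonded to N8, and N8 is bonded to S4; N8 bears the formal positive charge and S4 the formal negative one. The partner in both members is the same terminal alkyne: C6 carries a tert-butyl group, C9 carries one hydrogen, and a triple bond joins C6 to C9. Two bonds form: C5-C6 and S4-C9. They link the ends of the three-atom unit C5, N8, S4 to the two alkyne carbons, so a five-membered ring closes, with the sequence S4, N8, C5, C6, C9. No bond is drawn as breaking; C5-N8 and C6-C9, triple in the reactants, remain as ring bonds. Each product is a neutral isothiazole with the tert-butyl group on C6, a hydrogen on C9, and the varied group on C5.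

Which barrier is the lower is said only for gaps over 1.0 kcal/mol; the zero of both barriers is the separated molecules; every barrier below is computed at B3LYP-D3(BJ)/def2-SVP in the gas phase; the geometries come from B3LYP-D3(BJ)/def2-SVP for both kinds of energy, the harmonic frequencies from the same level; a free energy here means 298.15 K and an ideal gas at 1 atm for every molecule; at the saddle point the two molecules move as one: of two molecules' translation and rotation only one molecule's is left, and the free energy counts that loss where the electronic energy does not. In electronic energy, the difluoromethyl member has a barrier of 5.9 kcal/mol and the methyl member one of 12.2 kcal/mol; the difluoromethyl member's is the lower by 6.3 kcal/mol. For the difluoromethyl member the barrier in free energy is 19.0 kcal/mol, for the methyl member it is 24.0 kcal/mol; between the two lies a gap of 5.0 kcal/mol, the difluoromethyl member being the lower. From electronic energy to free energy the difluoromethyl member's barrier moves by +13.1 kcal/mol and the methyl member's by +11.8 kcal/mol; the gap, the methyl member's barrier less the difluoromethyl member's, goes from +6.3 kcal/mol to +5.0 kcal/mol: a move of 1.3 kcal/mol. Over 343 counted pairs, made of 273 reactions of this class, a gap moves by 0.4 kcal/mol in the median where a barrier moves by 11.8 kcal/mol (sizes alone), and by 1.0 kcal/mol or less in eight pairs of ten; where the gap is called in electronic energy, in 116 pairs, the order holds in free energy in 84, turns in none and is too close to call in 32; this pair is one of those counted. Turning to a further pair of the class, the gap in free energy is estimated as the gap in electronic energy, plus or minus 1.0 kcal/mol in eight cases of ten; against a gap's 0.4 kcal/mol, a barrier's own median move is 11.8 kcal/mol: twice as much or more; none of these numbers says how accurate the harmonic treatment is. This pair's own move of the gap, 1.3 kcal/mol, lies beyond the 1.0 kcal/mol that covers eight cases of ten; the difluoromethyl member has the lower barrier in electronic energy and in free energy alike: the order holds.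

How often such an estimate holds was counted on some computed cases of the class; for further cases it may hold less often.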